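At the reactant end of the path, before any bond has started to change, there is one molecule, an enol ester that also carries a ketone group. The reaction as drawn is `C/[C:8](=[CH:1]/[C:3](c1cccc(F)c1)=[O:5])[O:6][CH:4]=O>>C[C:8](/[CH:1]=[C:3](/c1cccc(F)c1)[O:5][CH:4]=O)=[O:6]`. As drawn, from left to right, this step is a 1,5-shift of an acyl group between the two oxygens of an enol ester of a 1,3-dicarbonyl compound.

In the reactant `C/[C:8](=[CH:1]/[C:3](=[O:5])c1cccc(F)c1)[O:6][CH:4]=O`, C8 carries a methyl group, is doubly bonded to C1 and is singly bonded to O6. O6 joins C8 to C4, the carbon of a formyl group; C4 carries one hydrogen and a doubly bonded oxygen that bears no label. C1 carries one hydrogen and links C8 to C3. C3 is a ketone carbon: it is doubly bonded to O5 and singly bonded to a phenyl ring with fluorine at the meta position. The five atoms O6, C8, C1, C3 and O5 thus make up an open chain with an oxygen at each end, and the formyl group stands on the O6 end.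

The step carries the formyl group from one end of that chain to the other. O5-C4 forms and O6-C4 breaks: these are the one bond that forms and the one bond that breaks, and C4 is the atom that changes partners. The four bonds of the chain change their order in alternation. C8-O6 rises to a double bond, so C8 becomes a ketone carbon. C1-C8 drops to a single bond. C3-C1 rises to a double bond. O5-C3 drops to a single bond, so O5 becomes the ester oxygen.

The product `C[C:8](=[O:6])/[CH:1]=[C:3](\[O:5][CH:4]=O)c1cccc(F)c1` is again an enol ester with a ketone group, and the two groups have exchanged their places on the chain. The ketone carbon now carries the methyl group, and the carbon that bears the ester oxygen now carries the fluorophenyl ring. In the reactant these two substituents stand the other way round: methyl on the carbon with the ester oxygen, fluorophenyl on the ketone carbon. The hydrogen on C1, the hydrogen on C4 and the doubly bonded oxygen on C4 stay where they are. The fluorine stands on the ring, outside the chain, and the atoms of the ring are outside the list of reacting atoms.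

A bond's progress is the share made of its change in Wiberg bond order from end to end of the path; the energies, electronic, in the gas phase, at B3LYP-D3(BJ)/def2-SVP, count from the minimum at the reactant end of the path. The barrier comes to 10.4 kcal/mol, the reaction energy to +0.4 kcal/mol. At the saddle point O5-C4 measures 1.67 Å (bond order 0.54) and O6-C4 measures 1.68 Å (bond order 0.53). There the two forming and breaking bonds have come 51% of their way on the mean; in its class, 73 steps computed alike, the median is 50% and eight of ten lie between 49% and 51%: this step lies at the upper edge of that span, within a point of its end. Cut in two at their median reaction energy, +0.3 kcal/mol, these steps stand so: the half with the lower reaction energies has its saddle points at a median of 50%, the other half at 51%: within a point of each other: in this class the two halves do not part; this step is of the half with the higher reaction energies. Beside two other classes computed alike, from the most downhill on, each with its median reaction energy and the median of how far the bonds have come at its saddle points: 410 steps of the kind a 1,3-dipolar cycloaddition of a nitrile sulfide to an alkene: -33.6 kcal/mol, 27%; 32 steps of the kind a cycloreversion of a primary ozonide to a carbonyl oxide and a carbonyl compound: -10.1 kcal/mol, 54%; this step's own class, 73 steps: +0.3 kcal/mol, 50%. On a next step of this step's class allow for one point to either side of the class's median: eight of ten or more of its steps lie within that. At the more reliable ωB97M-V/def2-TZVP the median reaction energy for the 1,3-dipolar cycloaddition of a nitrile sulfide to an alkene would be about -44 kcal/mol in place of -33.6 kcal/mol.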